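In `C1([C@H](c2c(O)c(c(c(c2[C@@H]1O)C)CCO)C)SC[CH:4]N)(C)C.COC([CH:6]=[CH2:1])=O>>[C@@H]1(O)C([C@H](c2c1c(C)c(c(c2O)C)CCO)SC[C@@H:4](N)[CH2:1][CH:6]C(OC)=O)(C)C`, C4 bears the unpaired electron, an amino group and a methylene bonded to sulfur. C1 is the unsubstituted methylene end of the methyl acrylate, and C6 carries the ester group.

In kind, the step is an addition of a carbon radical to an alkene bearing an acceptor group.

What has to change? C4-C1 forms, and C1-C6 falls to a single bond. In the product, C6 bears the unpaired electron beside the ester group.

What would one expect from these structures? The forecaster reasoned that the lone pair on nitrogen makes the radical at C4 strongly nucleophilic. It reasoned that the acceptor orbital of the acrylate should draw charge from that radical and ease the attack. The forecaster judged the step clearly exothermic and pictured an early transition state. It inferred that the forming C4-C1 bond should be long.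

The forecaster also thought about the bound partners. It argued that the hydroxyl groups, the amine and the ring of the substrate should hold the acrylate through weak contacts. It expected part of that binding to be lost when the alkene turns toward C4. It also expected a cost for pyramidalising C4 and for reduced donation from nitrogen. The forecaster concluded that these costs should raise the barrier.

How far apart are the reacting carbons at the transition state? The computed structure has C4-C1 of length 2.41 Å at the saddle point. The forecast of 2.30 Å for C4-C1 ended up 0.11 Å too short. The new bond measures a C4-C1 distance of 1.55 Å at the end of the path. For the alkene bond of the acrylate, the computation returns a C1-C6 separation of 1.32 Å at the start of the path, a C1-C6 distance of 1.35 Å at the transition state and a C1-C6 distance of 1.48 Å at the end of the path.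

How high is the climb? The scale is gas-phase electronic energy, from the complex of both partners. Both energies and geometries were computed with OrbMol v2, which is a neural network potential. This step has a barrier of 2.9 kcal/mol. The blind forecast of 8.0 kcal/mol for the barrier turned out 5.1 kcal/mol too high. The start is one located arrangement of the partners, in one conformer, which need not be the lowest.

Where does the step finish? The calculation gives a reaction energy that comes to -20.9 kcal/mol between the path's two minima. The potential imitates ωB97M-V with def2-TZVPD. Not drawn is a hydrogen bond at the start and at the saddle point, from a hydroxyl hydrogen of the substrate to a carbonyl oxygen of the methyl acrylate.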